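`CCC(=O)/[CH:4]=[CH:2]/[CH2:7][CH2:8]/[CH:9]=[CH:1]/C`

Let us start at the board with the bonds. C1-C4 forms and C8-C7 breaks. Between them, C9-C8 rises to a double bond and C7-C2 rises to a double bond, while C1-C9 drops to a single bond and C2-C4 drops to a single bond. We draw the reactant `CCC(=O)/[CH:4]=[CH:2]/[CH2:7][CH2:8]/[CH:9]=[CH:1]/C` and the product `CCC(=O)[C@@H:4]([C@H:1](C)[CH:9]=[CH2:8])[CH:2]=[CH2:7]` side by side. C4 carries the propanoyl group and C1 carries a methyl group, and these are the two carbons that become joined. In the product, C8 and C7 are both terminal methylene ends of vinyl groups.

At the saddle point the reacting atoms form a ring of six atoms, and the calculation finds it as a chair, with the propanoyl carbonyl group s-cis to the reacting C2-C4 double bond.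

Now we ask our questions. How high is the climb to that chair? From which minimum do we count it? And how does the number move when we keep the geometries and change the level, or put a continuum around the molecule?

We fix our convention before any number goes on the board: energies are given in electronic energy at ωB97M-V/def2-TZVP//B3LYP-D3(BJ)/def2-SVP in the gas phase, unless something else is named, and a barrier is counted from the reactant at its lowest located minimum. With that settled, the computed result is a barrier in electronic energy above the reactant at its lowest located minimum at ωB97M-V/def2-TZVP//B3LYP-D3(BJ)/def2-SVP in the gas phase that comes to 39.6 kcal/mol.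

Next, the starting point of the count. There is only one molecule here, yet the path from the saddle point ends in a minimum of its own on the reactant side. Counting from there, we write down a barrier in electronic energy above the minimum at the reactant end of the path at ωB97M-V/def2-TZVP//B3LYP-D3(BJ)/def2-SVP in the gas phase that comes to 38.3 kcal/mol.

Now the level, with the geometries held fixed. We find that the barrier in electronic energy above the reactant at its lowest located minimum in the gas phase, always with the saddle point and the minima on both sides as optimised at B3LYP-D3(BJ)/def2-SVP, comes to 34.2 kcal/mol at B3LYP-D3(BJ)/def2-SVP, 36.5 kcal/mol at M06-2X/6-311+G(d,p), 37.4 kcal/mol at M06-2X/def2-TZVP, 35.7 kcal/mol at PBE0-D3(BJ)/def2-TZVP and 39.6 kcal/mol at ωB97M-V/def2-TZVP. We also want each shift against the geometry's own level. Set against B3LYP-D3(BJ)/def2-SVP, PBE0-D3(BJ)/def2-TZVP//B3LYP-D3(BJ)/def2-SVP raises the barrier, counted from the reactant at its lowest located minimum, by 1.5 kcal/mol, both in electronic energy in the gas phase. Set against B3LYP-D3(BJ)/def2-SVP, M06-2X/6-311+G(d,p)//B3LYP-D3(BJ)/def2-SVP raises the barrier, counted from the reactant at its lowest located minimum, by 2.3 kcal/mol, both in electronic energy in the gas phase. Set against B3LYP-D3(BJ)/def2-SVP, M06-2X/def2-TZVP//B3LYP-D3(BJ)/def2-SVP raises the barrier, counted from the reactant at its lowest located minimum, by 3.2 kcal/mol, both in electronic energy in the gas phase.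

What surrounds the molecule is the remaining question on our board. Going from the gas phase to a conductor-like polarizable continuum model of toluene at B3LYP-D3(BJ)/def2-SVP, in electronic energy, moves the barrier, counted from the reactant at its lowest located minimum, by 0.1 kcal/mol, which counts as about the same. Going from the gas phase to the SMD (solvation model based on density) continuum model of toluene at B3LYP-D3(BJ)/def2-SVP, in electronic energy, raises the barrier, counted from the reactant at its lowest located minimum, by 1.3 kcal/mol. Going from the gas phase to a conductor-like polarizable continuum model of acetonitrile at B3LYP-D3(BJ)/def2-SVP, in electronic energy, moves the barrier, counted from the reactant at its lowest located minimum, by 0.1 kcal/mol, which counts as about the same. Going from the gas phase to the SMD (solvation model based on density) continuum model of acetonitrile at B3LYP-D3(BJ)/def2-SVP, in electronic energy, raises the barrier, counted from the reactant at its lowest located minimum, by 1.1 kcal/mol.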